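The first reaction, `C[C:8](C)=[NH:5].N[N:11]=[O:12]>>C[C:8]1(C)[O:12][N:11](N)[NH:5]1`, starts from the imine `C[C:8](C)=[NH:5]` and from `N[N:11]=[O:12]`. The second reaction, `CO[C:7]1([NH2:14])C[C:3]1(C)C.[NH:10]=[CH2:2]>>[H]/[N:14]=[C:7](\C[C:3](C)(C)[NH:10][CH3:2])OC`, starts from `CO[C:7]1([NH2:14])C[C:3]1(C)C` and the imine `[NH:10]=[CH2:2]`.

Take the imine of the first reaction and read it like a label on a bottle. C8 carries two methyl groups and a double bond to N5, and N5 carries one hydrogen. Its partner is a short chain of three heavy atoms: an amino group on N11, and N11 joined to O12 by a double bond. There is no carbon in that partner at all.

Now the changes in the drawing. N5-N11 forms, and C8-O12 forms. C8-N5 drops to a single bond, and N11-O12 drops to a single bond. In the product, C8, O12, N11 and N5 make a four-membered ring. C8 keeps both methyl groups, N5 keeps its hydrogen, and the amino group stays on N11. Each of the four reacting atoms keeps the neighbour it came with and picks up one new one. What was double is now single, and the product holds no double bond anywhere. At the transition state the reacting atoms form a ring of four atoms, and every link round that ring is a bond that changes. The hydrogens of this reaction sit on the methyl groups, on the imine nitrogen and on the amino group, and each one ends on the atom where it started.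

The second reaction begins with a three-membered carbon ring. C7, C3 and an unlabelled methylene carbon make up that ring. C7 bears a methoxy group and an amino group whose nitrogen is N14, and H14 is one of the hydrogens on N14. C3 bears two methyl groups. The partner is a bare imine: C2 is a methylene end with a double bond to N10, and N10 carries one hydrogen.

Here the drawing asks for more bookkeeping. N14-H14 breaks and C2-H14 forms, and H14 ends up on C2. C3-C7 breaks, and the ring is open. C3-N10 forms. C7-N14 rises to a double bond, and C2-N10 drops to a single bond. In the product C7 carries the methoxy group, the methylene carbon and a double bond to N14, and N14 keeps one hydrogen. The methylene carbon links on to C3, which still has its two methyl groups and now bears N10. N10 carries its hydrogen and a methyl group, and that methyl group is C2 with the former H14 on it. At the transition state the reacting atoms form a ring of six atoms: H14, N14, C7, C3, N10 and C2. Here too, every link round that ring is a bond that changes. The hydrogens of this reaction sit on the methoxy group, the methyl groups, the ring methylene, the amino group and the imine.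

Put the two drawings next to each other. Both reactions use an imine, and in both the carbon-nitrogen double bond of that imine drops to a single bond. In both, the imine nitrogen takes a new bond to a heavy atom and the imine carbon takes a new bond of its own: to oxygen in the first reaction, to hydrogen in the second. The drawings part in much else. The first reaction closes a ring and the second opens one. The first product is a ring with nitrogen and oxygen in it, and the second product is an open chain with one carbon-nitrogen double bond. The methoxy group of the second reaction stands by through all of it.

Looking at the atoms whose bonds change, one or more of the bonds that form or break in the second reaction end at a hydrogen atom, in the first reaction none does; both start from two molecules and end as one; the two are paired because their electronic barriers lie within 5.0 kcal/mol, their heavy atoms within three, they share no molecule and are not of one class.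

All barriers here stand at ωB97M-V/def2-TZVP on geometries from B3LYP-D3(BJ)/def2-SVP in the gas phase; each barrier is counted from the separated molecules. Zero-point and thermal terms come from a frequency calculation at B3LYP-D3(BJ)/def2-SVP, at 298.15 K.

The first reaction's barrier in kcal/mol: electronic energy 56.3; with zero-point energy 57.8; enthalpy 56.7; free energy (harmonic, 1 atm) 70.3; free energy (low modes after Grimme, 1 M) 68.6.

The barrier of the second reaction, kind by kind, in kcal/mol: 57.2 (electronic energy), 56.1 (with zero-point energy), 55.1 (enthalpy), 68.0 (free energy, harmonic, 1 atm), 66.3 (free energy, low modes after Grimme, 1 M).

At 298.15 K a move of the standard state from 1 atm to 1 M takes 1.9 kcal/mol (RT ln 24.46) off both free-energy barriers: two molecules become one saddle point in each reaction. What is left of the last step once the standard state is set aside, +0.2 in the first reaction and +0.2 kcal/mol in the second, is the low modes' treatment after Grimme.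

In electronic energy the two barriers lie within 1.0 kcal/mol of each other; in free energy (low modes after Grimme, 1 M) the first reaction's is the higher by 2.3 kcal/mol. Step by step, the first reaction's barrier less the second's changes by +2.6 with zero-point energy, by -0.1 on the way to enthalpy, by +0.7 on the way to free energy and by 0.0 kcal/mol in the last step: together +3.2 kcal/mol, from -0.9 kcal/mol in electronic energy to +2.3 kcal/mol in free energy (low modes after Grimme, 1 M); a plus raises the first reaction's barrier against the second's. No other step moves the gap as far as zero-point energy does; that step leads in 57 of every 100 pairs of this kind (a hydrogen at the changing bonds in one reaction alone; both from two molecules to one) chosen as this one is, computed alike, in which one step leads at all. With zero-point energy the second reaction's barrier changes by -1.1 and the first reaction's by +1.5 kcal/mol: the lower step is the second reaction's.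

In the second reaction as drawn, N14-H14 is a bond of the amino group on C7, the ring carbon that also bears the methoxy group.

Before anything changes the first reaction has nine bonds to hydrogen as drawn, the second sixteen. The first reaction has nine modes above 2,500 cm-1 in the two separate molecules and nine at the saddle point; the second has sixteen and fifteen; in both the first count equals the number of bonds to hydrogen atoms; N14-H14, the one bond to hydrogen that breaks in the second reaction, stands beside one such mode that is missing at its saddle point; the first reaction has no bond to hydrogen that breaks and keeps every such mode. The first reaction's zero-point step has +0.1 from the modes above 2,500 cm-1 and +1.4 kcal/mol from all other modes together, the second's -5.2 and +4.1 kcal/mol: the part of the modes above 2,500 cm-1 is the lower in the second reaction. In this pair, as in 67 of 100 of its kind, the lower zero-point step is that of the reaction with a hydrogen among the atoms whose bonds form or break; here every pair of the kind is counted, whichever step leads, and only the two zero-point steps are compared. The modes above 2,500 cm-1 are the stretches of the bonds to hydrogen; in the second reaction the hydrogen whose bond breaks has no such stretch at the saddle point, and that stretch's zero-point energy comes off the barrier; all other modes together close again 2.7 kcal/mol of the gap of 5.3 kcal/mol that the modes above 2,500 cm-1 put between the two zero-point steps.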